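Notes to self, starting from what sits on the reacting atoms in `FC(F)(F)[C:5]#[CH:2].Cl[B:3](Cl)[Cl:1]>>FC(F)(F)/[C:5](=[CH:2]/[Cl:1])[B:3](Cl)Cl`. The alkyne `FC(F)(F)[C:5]#[CH:2]` is terminal: C2 carries one hydrogen, and C5 next to it carries the trifluoromethyl group. The other partner, `Cl[B:3](Cl)[Cl:1]`, is a neutral boron atom, B3, with three chlorine atoms on it and no fourth substituent; Cl1 is the chlorine to watch. The step drawn here, read from left to right, is a haloboration of an alkyne, boron and the halogen adding to one side over four centres. Two bonds form: C5-B3 puts boron on the substituted alkyne carbon, and C2-Cl1 puts chlorine on the terminal one. One bond breaks: B3-Cl1, the bond that held that chlorine on boron. C5-C2 is triple in the alkyne and double in the product `FC(F)(F)/[C:5](=[CH:2]/[Cl:1])[B:3](Cl)Cl`, where C5 bears the trifluoromethyl group and a boron with its two remaining chlorines, and C2 bears the hydrogen and Cl1. Barriers from the separated molecules, in electronic energy, in the gas phase, on geometries optimised at B3LYP-D3(BJ)/def2-SVP. From B3LYP-D3(BJ)/def2-SVP to ωB97M-V/def2-TZVP this step's barrier goes from 18.0 kcal/mol to 22.6 kcal/mol: by +4.6 kcal/mol. Among the 53 steps of its class computed alike the median move is +4.2 kcal/mol; between +2.6 kcal/mol and +4.9 kcal/mol lie eight of ten: this step lies inside that span. With the median of the class added, the barrier at B3LYP-D3(BJ)/def2-SVP met the one at ωB97M-V/def2-TZVP within 1.6 kcal/mol in eight of ten or more of the counted steps; the same sum and allowance serve for a next step computed alike. Taken as it is, this step's barrier at B3LYP-D3(BJ)/def2-SVP misses the one at ωB97M-V/def2-TZVP by 4.6 kcal/mol; the sum with the median, 22.2 kcal/mol, is 0.4 kcal/mol off, within the allowance. This step belongs to the 53 steps counted.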